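The propyl member: `CCCC[c:6]1[n:2][n:7][n:8](C)[n:4]1>>CCCC[C:6]#[N+:4][N-:8]C.[N:2]#[N:7]`. The acetoxymethyl member: `CC(=O)OCC[c:6]1[n:2][n:7][n:8](C)[n:4]1>>CC(=O)OCC[C:6]#[N+:4][N-:8]C.[N:2]#[N:7]`. As drawn, from left to right, either reaction is a loss of dinitrogen from a 2-substituted tetrazole to a nitrile imine.

The single change between the two structures: the propyl member has a propyl group where the acetoxymethyl member has an acetoxymethyl group. Each reactant is a five-membered ring of one carbon and four nitrogens, with a methyl group on one nitrogen and a carbon chain on the ring carbon. The labels are the same in both members. C6 is the ring carbon, with N2 and N4 as its ring neighbours; N8 carries the methyl group and stands between N4 and N7; N7 is bonded to N2. In both reactions C6-N2 breaks and N8-N7 breaks. N2 and N7 leave the ring as dinitrogen, drawn with a triple bond N7-N2. The other product is the nitrile imine, with C6-N4 drawn as a triple bond, a formal plus charge on N4, and a formal minus charge on N8, which keeps its methyl group. C6 carries a methylene carbon in both members, and the changed group stands on that methylene. It sits next to C6, on an atom outside the ring, and passes unchanged into the nitrile imine.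

The barriers are given in electronic energy, all of them at B3LYP-D3(BJ)/def2-SVP; a barrier means, for both members, the height above the reactant at its lowest located minimum; a gap is called only where it is larger than 1.0 kcal/mol; the geometries come from the gas phase for both media. The barriers in the gas phase are 44.0 kcal/mol for the propyl member and 45.6 kcal/mol for the acetoxymethyl member, a gap of 1.6 kcal/mol with the propyl member as the lower. In a conductor-like polarizable continuum model of acetonitrile the barrier is 47.0 kcal/mol for the propyl member and 48.5 kcal/mol for the acetoxymethyl member, a gap of 1.5 kcal/mol with the propyl member as the lower. Going from the gas phase to the conductor-like model of acetonitrile, the barrier of the propyl member moves by +3.0 kcal/mol, that of the acetoxymethyl member by +2.9 kcal/mol: the gap (the acetoxymethyl member's barrier less the propyl member's) goes from +1.6 kcal/mol to +1.5 kcal/mol and so moves by 0.1 kcal/mol. For the 46 pairs counted in this class, which 46 reactions make up, a single barrier moves by a median of 3.0 kcal/mol, the gap of a pair by a median of 0.4 kcal/mol, signs left aside; eight of ten gaps stay within 1.3 kcal/mol; the order that is called in the gas phase, in 30 pairs, stands in the conductor-like model of acetonitrile in 24, is turned round in none and is too close to call in 6; this pair is one of those counted. If a further pair of this class is in question, the gap in the conductor-like model of acetonitrile is usually found within 1.3 kcal/mol of the gap in the gas phase; a single barrier is another matter: its median move, 3.0 kcal/mol, is at least twice the gap's, 0.4 kcal/mol; how true the continuum model is lies outside these numbers. With 0.1 kcal/mol, the move of this pair's gap lies within the allowance of 1.3 kcal/mol; the order of the two holds, with the propyl member the lower in the gas phase as in the conductor-like model of acetonitrile.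

How often such an estimate holds was counted on some computed cases of the class; for further cases it may hold less often.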